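`CC[N+:3](=[CH2:9])[O-:2].CO[C:8]#[CH:1]>>CC[N:3]1[CH2:9][CH:1]=[C:8](OC)[O:2]1`

`COC(=O)C[N+:3](=[CH2:9])[O-:2].CO[C:8]#[CH:1]>>COC(=O)C[N:3]1[CH2:9][CH:1]=[C:8](OC)[O:2]1`

One class holds both reactions shown: taken from left to right as drawn, either one is a 1,3-dipolar cycloaddition of a nitrone to an alkyne.

The group on N3 is the single change between the two reactions: an ethyl group in the ethyl member, a (methoxycarbonyl)methyl group in the (methoxycarbonyl)methyl member. The left-hand side of each reaction holds two molecules. In the nitrone, N3 carries a formal positive charge and a double bond to the methylene end C9, and O2, bonded to N3, carries a formal negative charge. In the alkyne, C1 bears a hydrogen, C8 bears a methoxy group, and a triple bond joins the two. The right-hand side of each reaction holds one uncharged molecule, a five-membered ring running N3, C9, C1, C8, O2 and back to N3. That ring has two bonds absent from the left-hand side: C9-C1 and O2-C8. No drawn bond is gone outright: C9-N3 drops to a single bond and C1-C8 drops to a double bond. The changed group is bonded to N3 on both sides, to the nitrogen of the nitrone on the left and to the ring nitrogen on the right, and so stands on an atom whose bonds change. In the (methoxycarbonyl)methyl group, a methylene carbon lies between N3 and the carbonyl carbon.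

A difference of 1.0 kcal/mol or less is too close to call; above that, the lower reaction energy is the more negative or less positive one; neither the level nor the medium changes: each number is a reaction energy at B3LYP-D3(BJ)/def2-SVP in the gas phase; either member's reaction energy is a difference between the separate, relaxed molecules of the two sides: right-hand side less left-hand side; reactants and products keep the structures optimised at B3LYP-D3(BJ)/def2-SVP, where their harmonic frequencies are computed as well; in the free energies the temperature is 298.15 K and each molecule is an ideal gas at 1 atm; where two molecules become one, the free motion of two is traded for vibration in one, and the entropy so lost puts the reaction energy in free energy above the electronic one.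

The ethyl member's reaction energy in electronic energy amounts to -59.2 kcal/mol, the (methoxycarbonyl)methyl member's to -63.6 kcal/mol, so that the (methoxycarbonyl)methyl member lies 4.4 kcal/mol lower.

The ethyl member has a reaction energy of -41.7 kcal/mol in free energy, the (methoxycarbonyl)methyl member one of -45.0 kcal/mol; the difference comes to 3.3 kcal/mol, and the lower value belongs to the (methoxycarbonyl)methyl member.

The difference, the (methoxycarbonyl)methyl member's reaction energy less the ethyl member's, is itself a reaction energy: that of a formal exchange, the (methoxycarbonyl)methyl member's reaction run forwards and the ethyl member's run backwards.

The ethyl member's reaction energy shifts by +17.5 kcal/mol between electronic energy and free energy; the (methoxycarbonyl)methyl member's shifts by +18.6 kcal/mol; the difference was -4.4 kcal/mol and becomes -3.3 kcal/mol: a change of 1.1 kcal/mol.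

From 305 reactions of this class 299 pairs were formed and counted: 0.5 kcal/mol is the median size of a difference's change, 16.8 kcal/mol that of a reaction energy's shift; in eight pairs out of ten the change is 1.1 kcal/mol or less; of 191 pairs with a lower member in electronic energy, that member is still the lower in free energy in 175, the other one in none, and the call is too close in 16; this pair is part of that count.

For a pair of the class that was not counted, the difference in electronic energy serves as the estimate in free energy, to within 1.1 kcal/mol eight times out of ten; in 175 of the 191 ranked pairs the lower member stays the same; single reaction energies are shifted at least twice as much, 16.8 kcal/mol against 0.5 kcal/mol in the median; whether the harmonic treatment is right in itself, these counts do not say.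

This pair: a change of 1.1 kcal/mol in the difference, within the 1.1 kcal/mol that covers eight pairs in ten; the ranking is the same both times: the (methoxycarbonyl)methyl member lies lower in electronic energy and in free energy.

How often such an estimate holds was counted on some computed cases of the class; for further cases it may hold less often.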